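Which bonds are new and which are gone when nitrous oxide and the alkyne below join, and how large is the correction between the two reaction energies of the step?

As drawn, `[N-:8]=[N+:6]=[O:7].COc1ccc(C[C:3]#[CH:9])cc1>>COc1ccc(C[c:3]2[o:7][n:6][n:8][cH:9]2)cc1` has a hydrogen on the alkyne carbon C9 and, on the alkyne carbon C3, a methylene group bearing a benzene ring with a methoxy group at its para position. As drawn, from left to right, this step is a 1,3-dipolar cycloaddition of nitrous oxide to an alkyne.

The left side holds two molecules. Nitrous oxide is an open chain of three atoms, drawn with a formal negative charge on the terminal N8, a formal positive charge on the central N6, and O7 at the other end. The second molecule is a terminal alkyne with the triple bond C3-C9. The right side holds one uncharged molecule with a ring of five atoms: O7, N6, N8, C9 and C3. Two bonds form, O7-C3 and N8-C9, and each joins one end of the chain to one alkyne carbon. The oxygen end is the one bonded to the carbon with the methylene group, and the nitrogen end is the one bonded to the carbon with the hydrogen. No link between two atoms is lost outright. With the ring drawn in localised bonds, O7-N6 drops to a single bond and C3-C9 drops to a double bond.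

Everything here is at B3LYP-D3(BJ)/def2-SVP in the gas phase, the geometries and harmonic frequencies too; for both reaction energies the reactant side's energy is taken off the product side's: a difference between the separate, relaxed molecules of the two sides; the class is one in which two molecules become one. For this step the calculation gives a reaction energy of -47.4 kcal/mol in electronic energy and of -43.8 kcal/mol with zero-point energy: its correction is +3.6 kcal/mol. The correction is a change in zero-point energy, the energy that every vibration keeps even at absolute zero: where two molecules join, part of their translation and rotation turns into new vibrations, which add to the product side's zero-point energy. Leaving the class aside and counting all 22,029 computed steps in which two molecules become one, none larger than 28 non-hydrogen atoms, +4.5 kcal/mol is the median correction, and from +3.4 kcal/mol to +5.6 kcal/mol lie four in five; for a step whose class is not counted, that gives: electronic reaction energy plus 4.5 kcal/mol, margin 1.1 kcal/mol. That count is mostly of cycloadditions, though, and a whole class of any kind can lie outside its margin. In this class by itself 56 steps are counted: a median correction of +3.5 kcal/mol, with four in five from +3.2 kcal/mol to +3.9 kcal/mol; this step lies inside that range. With the class known, add 3.5 kcal/mol to a further step's electronic reaction energy to get the one with zero-point energy, with a margin of 0.4 kcal/mol, that range's farthest reach from its median; such a margin covers the correction alone and says nothing of how accurate either reaction energy is. For this step the count of molecules alone leads to -42.9 kcal/mol, the calculation to -43.8 kcal/mol: a gap of 0.9 kcal/mol, inside the count's margin of 1.1 kcal/mol. By the class's rule the estimate is -47.4 kcal/mol plus 3.5 kcal/mol, or -43.9 kcal/mol: a gap of 0.1 kcal/mol to the computed -43.8 kcal/mol, inside that rule's margin of 0.4 kcal/mol; of the two the class's rule lands nearer.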